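Student: How high is the barrier when acetic acid and carbamic acid join through four atoms at once, and what does the transition state look like?

Let us begin with what a forecaster had in hand and what was missing. It had the two drawn molecules, the drawn product, the list of bonds that change and the method to be used. It had no energy, no distance and no bond order from the calculation. Everything it said was reasoned from the drawings.

The drawings themselves tell us this much. To fix the names, partner A is `C[C:7](=[O:2])O`, which bears O2 and C7, and partner B is `N[C:3](=O)[OH:9]`, which bears C3 and O9. In the product `C[C:7](O)([OH:9])[O:2][C:3](N)=O` the hydroxyl oxygen O9 sits on C7, and O2 bridges C7 and C3. So C7-O9 forms, O2-C3 forms and C3-O9 breaks. The bond C7-O2 drops to a single bond. The four reacting atoms C7, O2, C3 and O9 close a ring of four atoms at the transition state, and C7 ends up carrying the methyl group, two hydroxyl groups and the bridging oxygen.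

Now the forecast. The forecaster reasoned that a ring of four reacting atoms offers poor angles. It reasoned that C7 would have to give up its double bond to oxygen on becoming tetrahedral. The forecaster thought that the amino group would feed electron density into C3 and would leave that carbon a weak target for O2. It expected the same amino group to ease the departure of O9 only a little, so that the barrier would not be rescued by it. The methyl group on C7 was thought to work slightly against the change at that carbon. From all this the forecaster concluded that the barrier should be high. On the look of the transition state, the forecaster assumed a product rich in energy, and it reasoned that the saddle point should therefore be late. With that it pictured C3-O9 as already considerably stretched, and it expected C7-O9 to be on its way yet still the longer of the two.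

Then we turn to the computed structure, starting with geometry. For the new bond from the hydroxyl oxygen to the acetic carbon, the optimised saddle point has a C7-O9 distance of 1.79 Å at the transition state, and on this distance the forecast of 1.95 Å for C7-O9 was 0.16 Å too long. The bond that has to let go starts with a C3-O9 distance of 1.34 Å at the reactant end of the path and reaches a C3-O9 distance of 1.70 Å at the transition state. The forecast of 1.85 Å for C3-O9 was 0.15 Å too long, which counts as a hit. The third side of the ring can be set next to it: O2-C3 at the transition state, 1.70 Å, and C3-O9, 1.70 Å, are about the same.

How far have these bonds come in electronic terms? A word on definitions is needed here: by bond order is meant the Wiberg bond order in the IAO basis, by charge the IAO charge, at B3LYP-D3(BJ)/def2-SVP. Counted that way, C7-O9 has covered 45% of the way to its product bond order at the transition state, and C3-O9 has covered 52% of the way to its product bond order. Over the whole set, the three forming and breaking bonds have made 48% of their change in bond order on average. As to where the saddle point lies between the two ends, the blind forecast that the transition state would be late does not hold: this is a central transition state.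

Where does the energy go? Here a convention must be stated: barriers are counted from the complex of the two partners; unless something else is named they are given in electronic energy, in the gas phase, at ωB97M-V/def2-TZVP//B3LYP-D3(BJ)/def2-SVP. Splitting the climb into the cost of bending each molecule and what they get back from each other, the 17.7 kcal/mol of electronic energy to distort partner A, the 47.7 kcal/mol of electronic energy to distort partner B and the electronic interaction energy of -16.1 kcal/mol between them add up to the barrier of 49.3 kcal/mol in electronic energy above the separated molecules at B3LYP-D3(BJ)/def2-SVP in the gas phase. Of the two bending costs, the electronic distortion energy of partner B at B3LYP-D3(BJ)/def2-SVP in the gas phase, 47.7 kcal/mol, is larger than that of partner A, 17.7 kcal/mol.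

Finally the height you asked about, counted from the complex. In the calculation this step has a barrier of 60.8 kcal/mol in electronic energy above the complex of the two partners at ωB97M-V/def2-TZVP//B3LYP-D3(BJ)/def2-SVP in the gas phase. Set against that number, the blind forecast of 42.0 kcal/mol for the barrier in electronic energy above the complex of the two partners at ωB97M-V/def2-TZVP//B3LYP-D3(BJ)/def2-SVP in the gas phase was 18.8 kcal/mol too low.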